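`COC(=O)Oc1ccc[n:7]c1.C[C:1]1(C(F)(F)F)[O:8][O:4]1`

The bonds to be made and broken are N7-O8, O8-O4 and O8-C1, in the reaction `COC(=O)Oc1ccc[n:7]c1.C[C:1]1(C(F)(F)F)[O:8][O:4]1>>COC(=O)Oc1ccc[n+:7]([O-:8])c1.C[C:1](C(F)(F)F)=[O:4]`. The step drawn here, read from left to right, is an oxidation of a pyridine at nitrogen to its N-oxide by a dioxirane. On the left stands a pyridine, a six-membered ring of five carbons and the nitrogen N7. One ring carbon, separated from N7 by one other ring carbon, carries the oxygen of a methyl carbonate group, whose carbonyl carbon bears that ring-bound oxygen, a methoxy oxygen and a doubly bonded oxygen. N7 bears no substituent and is bonded to its two ring neighbours alone. The other reactant is the dioxirane, a three-membered ring of C1, O8 and O4, in which the two oxygens are bonded to each other and each of them to C1. Beyond those two oxygens, C1 carries a methyl group and a trifluoromethyl group. On the right stand two molecules. One is the pyridine ring with O8 as a new substituent on N7, through the new bond N7-O8; the drawing gives N7 a formal positive charge and O8 a formal negative charge. O8 passes from C1 to N7, and O8-O4 and O8-C1 are lost, which opens the three-membered ring. The other molecule is a ketone, in which O4 is bonded to C1 alone and O4-C1 rises to a double bond. The neighbours of C1 in this ketone are O4, the methyl group and the trifluoromethyl group. By reaction energy is meant the difference between the separate, relaxed molecules of the two sides; all energies are electronic energies in the gas phase; the two levels differ in how the energy is computed, not in the structures: the geometries are those of B3LYP-D3(BJ)/def2-SVP. At B3LYP-D3(BJ)/def2-SVP this step's reaction energy is -33.5 kcal/mol; at ωB97M-V/def2-TZVP it is -26.3 kcal/mol: a shift of +7.2 kcal/mol. Within the class, over 36 counted steps, the same change of level shifts the reaction energy by +6.8 kcal/mol in the median, by +6.2 kcal/mol to +7.7 kcal/mol in eight of ten; this step, one of those counted, lies inside that span. For a further step in this class, the reaction energy at ωB97M-V/def2-TZVP is estimated as the one at B3LYP-D3(BJ)/def2-SVP plus 6.8 kcal/mol, give or take 0.9 kcal/mol, as far as that span reaches from the median; what the margin covers is the shift's spread among the counted steps, not the error of either level. On this step: -33.5 kcal/mol plus 6.8 kcal/mol gives -26.7 kcal/mol; at ωB97M-V/def2-TZVP the calculation gives -26.3 kcal/mol, a gap of 0.4 kcal/mol, inside the margin; the rule aside, 7.2 kcal/mol separates the value at B3LYP-D3(BJ)/def2-SVP from the value at ωB97M-V/def2-TZVP.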